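`C/[N:8]=[N+:2](\C)[N-:9]C(=O)C(F)(F)F.C/[CH:4]=[CH:6]/CC#N`

Two bonds have to be made, N8-C6 and N9-C4, and the drawing demands both: `C/[N:8]=[N+:2](\C)[N-:9]C(=O)C(F)(F)F.C/[CH:4]=[CH:6]/CC#N>>C[N:8]1[N:2](C)[N:9](C(=O)C(F)(F)F)[C@H:4](C)[C@H:6]1CC#N`. N8-N2 drops to a single bond, and C6-C4 drops to a single bond. As drawn, from left to right, this step is a 1,3-dipolar cycloaddition of an azimine to an alkene.

Take nothing on trust and read the atoms one at a time. In `C/[N:8]=[N+:2](\C)[N-:9]C(=O)C(F)(F)F` the chain of three nitrogens runs N8, N2, N9. N8 carries a methyl group and is doubly bonded to N2. N2 carries the second methyl group and the formal positive charge. N9 carries the formal negative charge and the trifluoroacetyl group. In `C/[CH:4]=[CH:6]/CC#N` the double bond joins C4 and C6. C4 carries a methyl group, and C6 carries a methylene group that ends in the cyano group. In `C[C@@H:4]1[C@@H:6](CC#N)[N:8](C)[N:2](C)[N:9]1C(=O)C(F)(F)F` the atoms N8, N2, N9, C4 and C6 make up a ring of five atoms, with C6 bonded to N8 and C4 bonded to N9.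

The drawing says which atoms meet, and it stops there. Everything beyond that has to come from the calculation. The bond orders are of Wiberg's kind, in the IAO basis. The level is B3LYP-D3(BJ)/def2-SVP in the gas phase and the energies are given in electronic energy, unless something else is named; a barrier is counted from the complex of the two partners.

How far apart do N8 and C6 stand, and N9 and C4? 2% into the stretch of the path in which the bonds change, the electronic energy at B3LYP-D3(BJ)/def2-SVP in the gas phase stands at 5.1 kcal/mol above the complex of the two partners; N8-C6 is 2.62 Å long (bond order 0.06), N9-C4 is 2.61 Å long (0.06).

Where does the transition state lie? The transition state lies at 52% of the stretch of the path in which the bonds change. And how high is it? The calculation finds a barrier in electronic energy above the complex of the two partners at B3LYP-D3(BJ)/def2-SVP in the gas phase that comes to 13.8 kcal/mol. Beside it stands a barrier in electronic energy above the complex of the two partners at ωB97M-V/def2-TZVP//B3LYP-D3(BJ)/def2-SVP in the gas phase that comes to 17.9 kcal/mol.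

How far have the bond changes come at that point? Judged by how far the bond changes have come, the transition state is central. Has N8-C6 or N9-C4 got further there? At the transition state, N8-C6 and N9-C4 are about equally far along. And along the path, do N8-C6 and N9-C4 change one after the other, or together? Along the path N8-C6 and N9-C4 change together. The path has a single stage. Trust a verdict only with its figures: where does each of these two bonds reach the midpoint of its change? N8-C6 reaches half of its change at 57% of the stretch of the path in which the bonds change, and N9-C4 reaches half of its change at 59% of that stretch.

How long are N8-C6 and N9-C4 past the barrier? 98% into the stretch of the path in which the bonds change, the electronic energy at B3LYP-D3(BJ)/def2-SVP in the gas phase stands at 14.6 kcal/mol below the complex of the two partners; N8-C6 is 1.57 Å long (bond order 0.93), N9-C4 is 1.58 Å long (0.88).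

At 98% of that stretch the path is not yet at its end: the energy there lies 16.8 kcal/mol above the minimum at the product end of the path. For the step, the calculation gives a reaction energy of -31.4 kcal/mol in electronic energy between the minima at the two ends of the path at B3LYP-D3(BJ)/def2-SVP in the gas phase.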